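What sits at the reacting atoms of `CS[C:8](=[S:3])[O:6][CH2:5][CH2:2]C=O>>CS[C:8]([SH:3])=[O:6].O=C[CH:2]=[CH2:5]`? The reactant `CS[C:8](=[S:3])[O:6][CH2:5][CH2:2]C=O` has at one end of its chain a thiocarbonyl group: C8 is the carbon of that group and S3 its sulfur. C8 also bears a methylthio group and O6, and O6 links C8 to the methylene carbon C5. C5 is bonded to C2, a second methylene carbon. C2 bears the hydrogen H2, a further hydrogen and a formyl group.

As drawn, from left to right, this step is a Chugaev elimination.

Where does H2 go? As drawn, H2-C2 breaks and H2-S3 forms. Along the chain, the atoms C8, O6 and C5 lie between S3 and C2, and the hydrogen passes from one end of this stretch to the other.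

Which bond divides the molecule? It is C5-O6. This bond breaks, and the one reactant separates into two molecules, one holding C2 and C5 and the other holding C8, S3 and O6.

What do the reacting atoms form at the saddle point? In the transition state the formyl group is s-cis to the forming C2-C5 double bond, and there S3, C8, O6, C5, C2 and H2 form a ring of six atoms.

What is new in the products? In `[CH2:5]=[CH:2]C=O`, C2-C5 rises to a double bond, with the formyl group on C2 and C5 as a methylene end. In `CS[C:8](=[O:6])[SH:3]`, O6-C8 rises to a double bond and C8-S3 drops to a single bond, so that C8 is a carbonyl carbon that keeps its methylthio group and S3 bears the former H2.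

Barriers from the reactant at its lowest located minimum, in electronic energy, in the gas phase, on geometries optimised at B3LYP-D3(BJ)/def2-SVP.

This step's barrier reads 35.1 kcal/mol at B3LYP-D3(BJ)/def2-SVP and 40.5 kcal/mol at ωB97M-V/def2-TZVP, a move by +5.4 kcal/mol. Eight of ten of the 105 steps of its class computed alike show a move between +5.3 kcal/mol and +7.5 kcal/mol, with a median of +6.2 kcal/mol: this step lies inside that span. What to allow for on a next step of this class computed alike: 1.3 kcal/mol around the barrier at B3LYP-D3(BJ)/def2-SVP with the class's median added, as in eight of ten or more of these steps. This step's own sum, 41.3 kcal/mol, misses its barrier at ωB97M-V/def2-TZVP by 0.8 kcal/mol: within the allowance; with nothing added the two barriers lie 5.4 kcal/mol apart; this step is itself among the 105 steps counted.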